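In `C=[C:1]([C:2](N)=O)/[C:4](O)=[CH:3]\[NH2:7]` the carbon C1 carries three things: a terminal methylene group, the primary amide through its carbonyl carbon C2, and the carbon C4, which bears a hydroxyl group. C4 is drawn with a double bond to C3, and C3 holds the amino nitrogen N7, one of whose hydrogens is H7. The products are formamide, `N[CH:2]=O`, and the hydroxy-substituted allenyl imine `[H]/[N:7]=[CH:3]/[C:4](O)=[C:1]=C`.

Reading the two sides against each other fixes what has to happen. H7 leaves the nitrogen, and N7-H7 breaks. The same hydrogen ends on the carbonyl carbon, and C2-H7 forms. The amide is released as a molecule of its own, and C2-C1 breaks. Along the chain between the two ends, N7-C3 rises to a double bond, C4-C3 drops to a single bond, and C4-C1 rises to a double bond, which makes C1 the central carbon of an allene. At the saddle point the reacting atoms C1, C2, H7, N7, C3 and C4 form a ring of six atoms.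

The saddle point and the minima on both sides of it were optimised at B3LYP-D3(BJ)/def2-SVP in the gas phase; every other level enters as a single point on those structures. Two questions are then open. How high is the barrier for this fragmentation, and how does the number depend on the level named with it?

On conventions, what follows is electronic energy at B3LYP-D3(BJ)/def2-SVP in the gas phase wherever nothing else is named, with each barrier counted from the minimum at the reactant end of the path. For the step as described, the barrier in electronic energy above the minimum at the reactant end of the path in the gas phase, always with the saddle point and the minima on both sides as optimised at B3LYP-D3(BJ)/def2-SVP, comes to 68.7 kcal/mol at B3LYP-D3(BJ)/def2-SVP, 68.9 kcal/mol at B3LYP/def2-SVP, 74.3 kcal/mol at M06-2X/def2-TZVP and 74.2 kcal/mol at ωB97M-V/def2-TZVP.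

What does it cost to reach the product side? The geometry's own level yields a reaction energy of 32.4 kcal/mol in electronic energy between the minima at the two ends of the path at B3LYP-D3(BJ)/def2-SVP in the gas phase. With the dispersion term left out, the result is a reaction energy of 29.9 kcal/mol in electronic energy between the minima at the two ends of the path at B3LYP/def2-SVP//B3LYP-D3(BJ)/def2-SVP in the gas phase. The next level returns a reaction energy of 33.3 kcal/mol in electronic energy between the minima at the two ends of the path at M06-2X/def2-TZVP//B3LYP-D3(BJ)/def2-SVP in the gas phase. The remaining level has a reaction energy of 32.2 kcal/mol in electronic energy between the minima at the two ends of the path at ωB97M-V/def2-TZVP//B3LYP-D3(BJ)/def2-SVP in the gas phase.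

There remain the shifts of the barrier against the geometry's own level, taken in the same order. As for the dispersion correction, at B3LYP-D3(BJ)/def2-SVP, in electronic energy, the D3(BJ) dispersion term moves the barrier, counted from the minimum at the reactant end of the path, by 0.2 kcal/mol, which counts as about the same. Set against B3LYP-D3(BJ)/def2-SVP, M06-2X/def2-TZVP//B3LYP-D3(BJ)/def2-SVP raises the barrier, counted from the minimum at the reactant end of the path, by 5.6 kcal/mol, both in electronic energy in the gas phase. Set against B3LYP-D3(BJ)/def2-SVP, ωB97M-V/def2-TZVP//B3LYP-D3(BJ)/def2-SVP raises the barrier, counted from the minimum at the reactant end of the path, by 5.5 kcal/mol, both in electronic energy in the gas phase.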